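Drawn in full, the reaction `Clc1ccc([C:7]#[N+:3][S-:6])cc1.CO[C:9]#[CH:2]>>CO[c:9]1[s:6][n:3][c:7](-c2ccc(Cl)cc2)[cH:2]1` carries a para-chlorophenyl group on C7 and a methoxy group on C9. As drawn, from left to right, this step is a 1,3-dipolar cycloaddition of a nitrile sulfide to an alkyne. The nitrile sulfide `[S-:6][N+:3]#[C:7]c1ccc(Cl)cc1` links C7 to N3 by a triple bond and N3 to S6 by a single bond, with a formal positive charge on N3 and a formal negative charge on S6. S6 carries no substituent, and C7 and S6 are the two ends of the three-atom chain. The alkyne `[CH:2]#[C:9]OC` has C9 triply bonded to C2, and C2 carries one hydrogen. The product `CO[c:9]1[cH:2][c:7](-c2ccc(Cl)cc2)[n:3][s:6]1` is an isothiazole, a neutral five-membered ring of one sulfur, one nitrogen and three carbons. Two bonds are new on the product side: C7-C2 forms and S6-C9 forms. They pair the aryl-bearing C7 with the hydrogen-bearing C2, and the unsubstituted S6 with the methoxy-bearing C9. The ring runs from C9 through S6, N3, C7 and C2 and back to C9. No bond between the labelled atoms is gone: C7-N3 and C2-C9, triple bonds in the reactants, are ring bonds in the product. The formal charges of N3 and S6 are absent from the product as drawn. The energies are electronic, in the gas phase; the two levels differ in how the energy is computed, not in the structures: the geometries are those of B3LYP-D3(BJ)/def2-SVP; by reaction energy is meant the difference between the separate, relaxed molecules of the two sides. For this step the calculation gives a reaction energy of -87.2 kcal/mol at B3LYP-D3(BJ)/def2-SVP and of -94.2 kcal/mol at ωB97M-V/def2-TZVP; that is a shift of -7.0 kcal/mol. Within the class, over 396 counted steps, the median shift is -6.5 kcal/mol and eight of ten fall between -8.3 kcal/mol and -4.7 kcal/mol; among those counted, this step lies inside that span. As to a further step of the class, its reaction energy at B3LYP-D3(BJ)/def2-SVP less 6.5 kcal/mol stands for the one at ωB97M-V/def2-TZVP, allowing 1.8 kcal/mol, as far as that span reaches from the median; it is the shift's spread that the margin measures: how near either level comes to the true value is another matter. On this step: -87.2 kcal/mol less 6.5 kcal/mol gives -93.7 kcal/mol, where ωB97M-V/def2-TZVP gives -94.2 kcal/mol; the two values lie 0.5 kcal/mol apart, inside the margin.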